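The first partner, `C[N+:3](=[CH2:4])[N-:7]C(=O)C(F)(F)F`, has its reacting ends on either side of a positively charged nitrogen. N3 carries a methyl group and is double-bonded to the methylene carbon C4, and N3 is also joined to the negatively charged N7, which bears a trifluoroacetyl group. The second partner, `C[C:5]#[C:9]C(F)F`, is an alkyne with a methyl group on C5 and a difluoromethyl group on C9.

The step as drawn is `C[N+:3](=[CH2:4])[N-:7]C(=O)C(F)(F)F.C[C:5]#[C:9]C(F)F>>C[N:3]1[CH2:4][C:5](C)=[C:9](C(F)F)[N:7]1C(=O)C(F)(F)F`. As drawn, from left to right, this step is a 1,3-dipolar cycloaddition of an azomethine imine to an alkyne. Two bonds form, C4-C5 and N7-C9. C4-N3 drops to a single bond, and C5-C9 is drawn as a double bond in the product. That product, `CC1=C(C(F)F)N(C(=O)C(F)(F)F)N(C)C1`, holds a five-membered ring.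

From these structures one would expect the trifluoroacetyl group to make N7 a poorer nucleophile and to raise the barrier somewhat. The forecaster also reasoned that an internal alkyne should react less readily than a terminal one because both of its ends carry substituents that must bend away. The forecaster reasoned that two new sigma bonds would outweigh the loss of a carbon-carbon pi bond and part of the carbon-nitrogen double bond. It expected a downhill step ending in a conjugated double bond.

Unless something else is named, an energy here is an electronic energy at ωB97M-V/def2-TZVP on geometries from B3LYP-D3(BJ)/def2-SVP in the gas phase and a barrier is counted from the complex of the two partners. For the climb from the complex to the saddle point, the calculation arrives at a barrier that comes to 12.2 kcal/mol in electronic energy above the complex of the two partners at ωB97M-V/def2-TZVP//B3LYP-D3(BJ)/def2-SVP in the gas phase. The blind forecast of 20.0 kcal/mol for the barrier in electronic energy above the complex of the two partners at ωB97M-V/def2-TZVP//B3LYP-D3(BJ)/def2-SVP in the gas phase came out 7.8 kcal/mol too high.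

How far does that height move with the method? Keeping the structures of the saddle point and of the minima on both sides as B3LYP-D3(BJ)/def2-SVP gave them, the barrier in electronic energy above the complex of the two partners in the gas phase is 10.3 kcal/mol at B3LYP-D3(BJ)/def2-SVP, 11.6 kcal/mol at B3LYP/6-31G(d), 13.2 kcal/mol at M06-2X/6-311+G(d,p), 8.5 kcal/mol at PBE0-D3(BJ)/def2-SVP and 12.2 kcal/mol at ωB97M-V/def2-TZVP. Each of the other methods can then be set against the one that supplied the structures. For the first of them, going from B3LYP-D3(BJ)/def2-SVP to B3LYP/6-31G(d)//B3LYP-D3(BJ)/def2-SVP, in electronic energy in the gas phase, raises the barrier, counted from the complex of the two partners, by 1.3 kcal/mol. For the second, going from B3LYP-D3(BJ)/def2-SVP to M06-2X/6-311+G(d,p)//B3LYP-D3(BJ)/def2-SVP, in electronic energy in the gas phase, raises the barrier, counted from the complex of the two partners, by 2.9 kcal/mol. For the third, going from B3LYP-D3(BJ)/def2-SVP to PBE0-D3(BJ)/def2-SVP//B3LYP-D3(BJ)/def2-SVP, in electronic energy in the gas phase, lowers the barrier, counted from the complex of the two partners, by 1.8 kcal/mol.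

Continuum solvent comes in last. To begin with, going from the gas phase to a conductor-like polarizable continuum model of acetonitrile at B3LYP-D3(BJ)/def2-SVP, in electronic energy, moves the barrier, counted from the complex of the two partners, by 0.4 kcal/mol: the two values count as about the same. Next, going from the gas phase to the SMD (solvation model based on density) continuum model of acetonitrile at B3LYP-D3(BJ)/def2-SVP, in electronic energy, moves the barrier, counted from the complex of the two partners, by 0.1 kcal/mol: the two values count as about the same. Turning to the second solvent, going from the gas phase to a conductor-like polarizable continuum model of toluene at B3LYP-D3(BJ)/def2-SVP, in electronic energy, moves the barrier, counted from the complex of the two partners, by 0.3 kcal/mol: the two values count as about the same. Finally, going from the gas phase to the SMD (solvation model based on density) continuum model of toluene at B3LYP-D3(BJ)/def2-SVP, in electronic energy, moves the barrier, counted from the complex of the two partners, by 0.0 kcal/mol: the two values count as about the same.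

There remains the end of the path, where the ring stands closed. The step ends with a -61.0 kcal/mol reaction energy in electronic energy between the minima at the two ends of the path at B3LYP-D3(BJ)/def2-SVP in the gas phase. The calculation also yields a -62.4 kcal/mol reaction energy in electronic energy between the minima at the two ends of the path at ωB97M-V/def2-TZVP//B3LYP-D3(BJ)/def2-SVP in the gas phase. The blind forecast of -46.0 kcal/mol for the reaction energy in electronic energy between the minima at the two ends of the path at ωB97M-V/def2-TZVP//B3LYP-D3(BJ)/def2-SVP in the gas phase came out 16.4 kcal/mol too high.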